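Put this step on the board and read it with me: `C(C)N([C:5]([O:3][C:8](C)([CH3:7])C)=[O:4])c1cc([C@@H]2CNCCC2)nc2n1ncc2-c1cnn(C)c1>>c1c([C@H]2CCCNC2)nc2n(c1N(CC)[C:5]([OH:4])=[O:3])ncc2-c1cnn(c1)C.[C:8](=[CH2:7])(C)C`. The drawing shows a loss of isobutene from a tert-butyl carbamate.

The forecaster reasoned at first sight that O3-C8 would stretch well ahead of the hydrogen transfer. What would the tert-butyl fragment look like then? The forecaster pictured a tertiary carbocation paired with a carbamate-like anion. It argued that the three methyl-type groups on C8 should stabilise that positive charge. The carbonyl oxygen O4 would then act as a base toward a quite acidic hydrogen on C7.

And the nitrogen? The forecaster reasoned that its lone pair should make O4 more basic and lower the barrier a little. It reasoned as well that the fused ring should compete for that lone pair and stabilise the departing unit. It judged that these effects would roughly offset each other or slightly favour cleavage.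

How high should the barrier be, then? The forecaster expected the charge separation to go unstabilised in the gas phase, and it concluded that the barrier would stay high.

And the hydrogen? The forecaster thought H7 should sit roughly in the middle at the saddle point, with O4 and C7 competing for it. It reasoned that an oxygen-hydrogen bond should be the shorter kind, but mistakenly concluded that near-equal distances should mean a somewhat advanced transfer, when they would leave the hydrogen still more bonded to carbon than to oxygen. It expected C7-H7 to be clearly stretched and O4-H7 to lie close to it in length.

What does the calculation say? Coordinates and energies are those of OrbMol v2 (a neural network potential). The potential aims to copy ωB97M-V in def2-TZVPD. A small network trained on related steps at the potential's target DFT level corrected the electronic energies. Counting starts at the starting minimum, in gas-phase electronic energy.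

How high is the climb? The step faces a 41.6 kcal/mol barrier. The blind forecast of 39.0 kcal/mol for the barrier lies 2.6 kcal/mol under the calculated value. For the step as a whole, you have an energy change of 13.7 kcal/mol between the two end minima, with the products together as one complex. The path began from one initial conformer.

Now for the structures. What of O3-C8, the bond that breaks? The reactant has O3-C8 measuring 1.47 Å at the reactant end of the path, and the saddle point has an O3-C8 distance of 2.21 Å in the transition state. The bond orders are Wiberg values, taken from GFN2-xTB. On that bond you read O3-C8 with a bond order of 0.19 at the transition state, and beside it stands C8-C7 with a bond order of 1.37. Around the carbonyl carbon C5, you find C5-O4 with a bond order of 1.35 and C5-O3 with a bond order of 1.45.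

Take C7-H7 next. The reactant has C7-H7 of length 1.09 Å at the path's start. The saddle point has C7-H7 with a bond order of 0.53 at the saddle point and C7-H7 at 1.26 Å at the transition state. The forecast of 1.33 Å for C7-H7 is 0.07 Å longer than the calculated value.

Now O4-H7, the new bond. The product has O4-H7 of length 0.98 Å in the path's last minimum. The saddle point has O4-H7 with a bond order of 0.29 at the saddle point and O4-H7 at 1.39 Å at the saddle. The guess of 1.30 Å for O4-H7 is 0.09 Å shorter than the calculated value. Zero-point energy is left out of the electronic energies, and a hydrogen moves in this step.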